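What the forecaster could see was the drawing: the two structures, the bonds that change, the level and the medium. What it could not see was any number from the calculation. The step on the page is `C/[N:1]=[CH:4]/[C:2]([N+](=O)[O-])=[C:9](/C)[CH3:3]>>C[NH:1]/[CH:4]=[C:2](/[N+](=O)[O-])[C:9](C)=[CH2:3]`. As drawn, from left to right, this step is a [1,5] sigmatropic shift of hydrogen from a methyl group, cis to the imine carbon and facing the lone pair of nitrogen, to the nitrogen of a 1-azadiene, giving a dienamine.

Reading the drawing, H3 leaves C3, the carbon of a methyl group on C9, and arrives at the imine nitrogen N1. The chain between those two atoms runs through C9, C2 and C4, and the nitro group stands on C2. H3-C3 breaks and H3-N1 forms. In the drawn product C3-C9 rises to a double bond and C2-C4 rises to a double bond, while C9-C2 drops to a single bond and C4-N1 drops to a single bond.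

The forecaster reasoned that the nitro group would make the whole chain poor in electrons. It reasoned that the hydrogens on C3 would be loosened through the double bond between C9 and C2. The forecaster expected this to lower the cost of moving the hydrogen partway. Nitrogen should also take up the hydrogen better than carbon would. The forecaster expected the amino lone pair in the product to feed the nitro group and to help the step along. Both effects should ease the climb, but partly breaking a carbon-hydrogen bond in a cyclic array should still cost energy. The forecaster inferred one figure for the free energy of activation from these opposing pulls. For the geometry the forecaster pictured H3 shared between C3 and N1. It reasoned that H3-N1 would be the shorter of the two, since a nitrogen-hydrogen bond is naturally the shorter kind. The forecaster thought the cyclic constraint would keep the transition state balanced, and it concluded that the transition state would be central.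

Now the energy. The level is ωB97M-V/def2-TZVP//B3LYP-D3(BJ)/def2-SVP in the gas phase and the energies are given in free energy (low modes after Grimme, 1 atm), unless something else is named; a barrier is counted from the reactant at its lowest located minimum. For the overall change the calculation has a -2.1 kcal/mol reaction energy in free energy (low modes after Grimme, 1 atm) between the separate, relaxed molecules of the two sides at ωB97M-V/def2-TZVP//B3LYP-D3(BJ)/def2-SVP in the gas phase. The step has to pass a barrier in free energy (low modes after Grimme, 1 atm) above the reactant at its lowest located minimum at ωB97M-V/def2-TZVP//B3LYP-D3(BJ)/def2-SVP in the gas phase that comes to 23.0 kcal/mol. The blind forecast of 31.0 kcal/mol for the barrier in free energy (low modes after Grimme, 1 atm) above the reactant at its lowest located minimum at ωB97M-V/def2-TZVP//B3LYP-D3(BJ)/def2-SVP in the gas phase lies 8.0 kcal/mol over the calculated value.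

Next comes the hydrogen on its way across. N1 ends up holding H3 with an H3-N1 distance of 1.02 Å at the product end of the path, and the optimised structure has an H3-N1 distance of 1.35 Å at the transition state. The forecast of 1.30 Å for H3-N1 is 0.05 Å shorter than the calculated value and counts as a hit. On the carbon side, H3 starts out with an H3-C3 distance of 1.10 Å at the reactant end of the path, and the optimised structure has an H3-C3 distance of 1.37 Å at the transition state. The forecast of 1.40 Å for H3-C3 is 0.03 Å longer than the calculated value and counts as a hit.

Lengths give only part of the story, and the bonds of the chain need a look as well. Charges are IAO charges and bond orders are Wiberg bond orders in the IAO basis, at B3LYP-D3(BJ)/def2-SVP. The two bonds to H3 show a bond order of 0.42 for H3-N1 at the transition state and a bond order of 0.46 for H3-C3. Along the chain, the bonds gaining order show a bond order of 1.35 for C3-C9 and a bond order of 1.24 for C2-C4. The two giving up order show a bond order of 1.35 for C9-C2 and a bond order of 1.63 for C4-N1. H3 itself goes from a charge of 0.16 e on H3 at the reactant end of the path to a charge of 0.22 e on H3 at the transition state. C3 goes from a charge of -0.39 e on C3 at the reactant end of the path to a charge of -0.45 e on C3 at the transition state. N1 goes from a charge of -0.27 e on N1 at the reactant end of the path to a charge of -0.24 e on N1 at the transition state.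

How far has the transfer come at the top of the climb? H3-N1 has covered 47% of the way to its product bond order, and H3-C3 has covered 52% of the way to its product bond order. The two forming and breaking bonds have made 50% of their change in bond order on average. Along the path the bonds change in one stage. The blind forecast that the transition state would be central holds: this is a central transition state.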